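Student: In the opening of `CC1[CH:8]=[N:2][CH2:3][CH:4](C)N1` to `[CH-]=[N+]=CC(C)NCC`, what does the hydrogen do while the ring comes apart, and how high is the climb?

Tutor: Let us begin with the ring of three atoms in which the bonds change: C4, C3 and H3. In the reactant C4 and C3 are neighbours in the six-membered ring, and H3 sits on C3. Here is the whole reaction with its labels: `CC1N[CH:4](C)[CH2:3][N:2]=[CH:8]1>>CC(N[CH2:4]C)[CH:8]=[N+:2]=[CH-:3]`. Read the reactant side: C3 is a methylene carbon bonded to N2, and N2 is doubly bonded to C8. C4 carries a methyl group and is bonded to the amine nitrogen of the ring. Now read the product side. The ring is gone and a chain is left. C4 has become the methylene carbon of an ethyl group on the amine nitrogen, and it now holds the former H3. C3 keeps one hydrogen, is drawn with a negative formal charge, and stands at the end of the chain next to N2, which is drawn with a positive formal charge.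

So three bonds are at work in that small ring. C4-C3 breaks, and that is what opens the six-membered ring. C3-H3 breaks. C4-H3 forms. The hydrogen moves from one carbon to its neighbour while the bond between those two carbons is given up.

That leaves several questions. Which bond changes ahead of which, the carbon-carbon bond or the bonds to hydrogen? Where on the path does the transition state lie? How high is the barrier?

Two conventions come before any number. For the bonds, by bond order is meant the Wiberg bond order in the IAO basis, by charge the IAO charge. For the energies, what follows is electronic energy at B3LYP-D3(BJ)/def2-SVP in the gas phase wherever nothing else is named, with each barrier counted from the minimum at the reactant end of the path.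

Now we walk along the path from the reactant end. At our opening stop, look at the distance between C4 and C3, and at which carbon holds H3. The calculation gives this: 26% into the stretch of the path in which the bonds change, the electronic energy at B3LYP-D3(BJ)/def2-SVP in the gas phase stands at 56.0 kcal/mol above the minimum at the reactant end of the path; C4-H3 is 2.08 Å long (bond order 0.02), C3-H3 is 1.09 Å long (0.91), C4-C3 is 2.25 Å long (0.58).

As for the sequence of carbon-carbon bond and hydrogen, along the path C4-C3 changes before C3-H3. On the side of the new bond, along the path C4-H3 lags behind C4-C3.

The next thing to ask about is the top of the path. According to the calculation, the transition state lies at 51% of the stretch of the path in which the bonds change. The climb to it comes out as a 72.9 kcal/mol barrier in electronic energy above the minimum at the reactant end of the path at B3LYP-D3(BJ)/def2-SVP in the gas phase. With the energy taken again on the same geometries, the calculation gives an 82.8 kcal/mol barrier in electronic energy above the minimum at the reactant end of the path at ωB97M-V/def2-TZVP//B3LYP-D3(BJ)/def2-SVP in the gas phase.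

Beyond the top, look at the same three atoms once more. Ask where H3 now sits, how wide the gap between C4 and C3 has become, and where the energy stands as the open chain is reached. By the calculation, 98% into the stretch of the path in which the bonds change, the electronic energy at B3LYP-D3(BJ)/def2-SVP in the gas phase stands at 60.9 kcal/mol above the minimum at the reactant end of the path; C4-H3 is 1.11 Å long (bond order 0.88), C3-H3 is 1.87 Å long (0.06), C4-C3 is 2.72 Å long (0.04).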